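Look at the two partners as drawn. In the diene `Cl/[CH:5]=[CH:3]/[CH:4]=[CH2:7]`, C5 carries the chlorine and C7 is a bare methylene end. In the ketone `CC(=O)[C:1](C)=[CH2:9]`, C1 carries both the acetyl group and a methyl group, and C9 is a bare methylene end. Two bonds form in every path, and the fork lies in which ends join. In the meta paths C7 joins C1 and C5 joins C9, as in `Cl/[CH:5]=[CH:3]/[CH:4]=[CH2:7].CC(=O)[C:1](C)=[CH2:9]>>CC(=O)[C@@:1]1(C)[CH2:7][CH:4]=[CH:3][C@H:5](Cl)[CH2:9]1`. In the ortho paths C7 joins C9 and C5 joins C1, as in `Cl/[CH:5]=[CH:3]/[CH:4]=[CH2:7].CC(=O)[C:1](C)=[CH2:9]>>CC(=O)[C@:1]1(C)[C@H:5](Cl)[CH:3]=[CH:4][CH2:7][CH2:9]1`. In the ortho product, the carbon with the chlorine is bonded to the carbon with the acetyl group. Each pairing comes in an exo and an endo form, which gives four paths: exo meta, endo ortho, endo meta and exo ortho. In all four, C7-C4, C3-C5 and C1-C9 drop to single bonds and C4-C3 rises to a double bond. The calculation has a ring of six reacting atoms at each transition state, with the carbonyl of the acetyl group s-cis to the C1-C9 double bond in every case.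

The forecaster reasoned that the chlorine would enlarge the coefficient at C7 and that the acetyl group would enlarge it at C9. The forecaster judged that C7 with C9 would be the strongest pairing, and it expected that both ortho paths would have barriers below both meta paths. Within the ortho pair, the forecaster expected that the acetyl group would brush the chlorine on the exo path. The forecaster thought that the endo ortho path would therefore have the lowest barrier of the four, with the exo ortho path next. In the meta pair, the forecaster reasoned that the chlorine would be remote from C1. The forecaster thought that a methyl group under the diene would cost less than the acetyl group there, so the exo meta path would come in below the endo meta path.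

The level is ωB97M-V/def2-TZVP//B3LYP-D3(BJ)/def2-SVP in the gas phase and the energies are given in electronic energy, unless something else is named; a barrier is counted from the separated molecules. The blind forecast that the barriers would rise in the order the endo ortho path, the exo ortho path, the exo meta path and the endo meta path holds as far as the calculation tells them apart: in rising order of the barrier in electronic energy above the separated molecules at ωB97M-V/def2-TZVP//B3LYP-D3(BJ)/def2-SVP in the gas phase: the exo ortho path, 17.4 kcal/mol, and the endo ortho path, 17.5 kcal/mol, about the same; the endo meta path, 19.6 kcal/mol, and the exo meta path, 19.6 kcal/mol, about the same.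

Within the ortho pair, the barrier in electronic energy above the separated molecules at ωB97M-V/def2-TZVP//B3LYP-D3(BJ)/def2-SVP in the gas phase of the exo ortho path and that of the endo ortho path lie 0.1 kcal/mol apart, which counts as about the same. The exo ortho path and the endo ortho path lie too close to name a winner. Across the fork, the barrier in electronic energy above the separated molecules at ωB97M-V/def2-TZVP//B3LYP-D3(BJ)/def2-SVP in the gas phase of the exo ortho path lies 2.2 kcal/mol below that of the exo meta path. For the other meta path, the barrier in electronic energy above the separated molecules at ωB97M-V/def2-TZVP//B3LYP-D3(BJ)/def2-SVP in the gas phase of the exo ortho path lies 2.2 kcal/mol below that of the endo meta path.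

Each path ends in its own product. The exo meta product `CC(=O)[C@@]1(C)CC=C[C@H](Cl)C1` comes with a reaction energy of -45.5 kcal/mol in electronic energy between the separate, relaxed molecules of the two sides at ωB97M-V/def2-TZVP//B3LYP-D3(BJ)/def2-SVP in the gas phase on the exo meta path. The endo ortho product `CC(=O)[C@@]1(C)CCC=C[C@H]1Cl` comes with a reaction energy of -44.2 kcal/mol in electronic energy between the separate, relaxed molecules of the two sides at ωB97M-V/def2-TZVP//B3LYP-D3(BJ)/def2-SVP in the gas phase on the endo ortho path. The endo meta product `CC(=O)[C@]1(C)CC=C[C@H](Cl)C1` comes with a reaction energy of -44.7 kcal/mol in electronic energy between the separate, relaxed molecules of the two sides at ωB97M-V/def2-TZVP//B3LYP-D3(BJ)/def2-SVP in the gas phase on the endo meta path. The exo ortho product `CC(=O)[C@]1(C)CCC=C[C@H]1Cl` comes with a reaction energy of -44.6 kcal/mol in electronic energy between the separate, relaxed molecules of the two sides at ωB97M-V/def2-TZVP//B3LYP-D3(BJ)/def2-SVP in the gas phase on the exo ortho path.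

How far have the new bonds come at the top of each climb? The charges are IAO charges and the bond orders are of Wiberg's kind, in the IAO basis, at B3LYP-D3(BJ)/def2-SVP. The transition state is early in all four paths. Start with the exo meta path. C7-C1 has made 27% of its change in bond order at the transition state of the exo meta path, and C5-C9 has made 42% of its change in bond order. Of these two bonds, at the transition state of the exo meta path, C7-C1 is less advanced than C5-C9. The endo ortho path joins the other ends. C7-C9 has made 49% of its change in bond order at the transition state of the endo ortho path, and C5-C1 has made 18% of its change in bond order. Of this pair, at the transition state of the endo ortho path, C5-C1 is less advanced than C7-C9. The endo meta path comes next. C7-C1 has made 26% of its change in bond order at the transition state of the endo meta path, and C5-C9 has made 44% of its change in bond order. The exo ortho path completes the set. C7-C9 has made 48% of its change in bond order at the transition state of the exo ortho path, and C5-C1 has made 22% of its change in bond order.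

Charges are the other thing to read at these structures. The bare diene end shows C7 with a charge of -0.26 e at the transition state of the exo meta path and C7 with a charge of -0.27 e at the transition state of the endo meta path. In the ortho pair the same end shows C7 with a charge of -0.24 e at the transition state of the endo ortho path and C7 with a charge of -0.24 e at the transition state of the exo ortho path. The carbon with the chlorine is the remaining atom to check. In rising order of the charge on C5 at the transition state: the endo ortho path, -0.15 e, and the exo ortho path, -0.15 e, about the same; the endo meta path, -0.11 e, and the exo meta path, -0.11 e, about the same. Does the barrier go along with the charge on C5 at the transition state? Among the four paths, in every pair that differs in both, the lower barrier in electronic energy above the separated molecules at ωB97M-V/def2-TZVP//B3LYP-D3(BJ)/def2-SVP in the gas phase goes with the more negative charge on C5 at the transition state.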